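`C/[CH:8]=[CH:2]/[CH:4]=[CH2:1].O=C[CH:5]=[CH2:7]>>C[C@@H:8]1[CH:2]=[CH:4][CH2:1][C@H:5](C=O)[CH2:7]1`

`CC(=O)O/[CH:8]=[CH:2]/[CH:4]=[CH2:1].O=C[CH:5]=[CH2:7]>>CC(=O)O[C@@H:8]1[CH:2]=[CH:4][CH2:1][C@H:5](C=O)[CH2:7]1`

Taken from left to right as drawn, the one reaction is a Diels-Alder reaction and so is the other.

Notes to self. The methyl member and the acetoxy member have the same second molecule on the left-hand side: the dienophile, with its double bond C5-C7 and a formyl group on C5. Both also have a diene chain running C1, C4, C2, C8, drawn with double bonds at C1-C4 and C2-C8. The right-hand side of each is a single molecule with a ring of six carbons: C8, C2, C4, C1, C5, C7. The right-hand side has two bonds that the left-hand side lacks: C1-C5 and C8-C7. No bond breaks outright. What is gone are the drawn double bonds: C1-C4, C2-C8 and C5-C7 each drop to a single bond. C4-C2 rises to a double bond, the one double bond in the ring. The one group that is changed sits on C8: a methyl group in the methyl member, an acetoxy group in the acetoxy member, bound to C8 through its single-bonded oxygen, with the carbonyl carbon one atom beyond that oxygen. C8 is an atom whose bonds change: the end of the diene chain on the left-hand side, a ring carbon between C2 and C7 on the right-hand side, and the group is bound to it on both sides.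

What is compared throughout is the electronic reaction energy in the gas phase; two reaction energies within 1.0 kcal/mol of each other are too close to call; otherwise the more negative one is named as the lower; structures are not part of the comparison: reactants and products are those optimised at B3LYP-D3(BJ)/def2-SVP for both levels; for both members the reaction energy is taken between the separate, relaxed molecules of the two sides, right-hand side less left-hand side.

At M06-2X/def2-TZVP, -42.1 kcal/mol is computed as the reaction energy of the methyl member, -43.0 kcal/mol as that of the acetoxy member; with a difference of 0.9 kcal/mol no lower member is named.

The methyl member's reaction energy at ωB97M-V/def2-TZVP amounts to -43.9 kcal/mol, the acetoxy member's to -45.7 kcal/mol, so that the acetoxy member lies 1.8 kcal/mol lower.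

Run the acetoxy member's reaction forwards and the methyl member's backwards, on paper: the energy of that exchange is the acetoxy member's reaction energy less the methyl member's.

The methyl member's reaction energy shifts by -1.8 kcal/mol between M06-2X/def2-TZVP and ωB97M-V/def2-TZVP; the acetoxy member's shifts by -2.7 kcal/mol; that takes the difference from -0.9 kcal/mol to -1.8 kcal/mol: a change of 0.9 kcal/mol.

In this class, where 3,579 pairs of 3,823 reactions are counted, the median sizes are 2.6 kcal/mol for the shift of a reaction energy and 0.2 kcal/mol for the change of a difference; in eight pairs out of ten the change stays at 0.4 kcal/mol or less; for the 2,149 pairs that can be ranked at M06-2X/def2-TZVP, the ranking at ωB97M-V/def2-TZVP is the same in 2,058, reversed in none and too close to call in 91; this pair was itself counted.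

On a further pair from this class, carry the difference at M06-2X/def2-TZVP over unchanged; eight times out of ten the difference at ωB97M-V/def2-TZVP lies within 0.4 kcal/mol of that; of the 2,149 ranked pairs the ranking survives in 2,058; for a single reaction energy the median shift is 2.6 kcal/mol, two times the difference's 0.2 kcal/mol or more; the accuracy of either level is not what these counts test.

This pair's own difference changes by 0.9 kcal/mol between the two settings, outside the rule's 0.4 kcal/mol; no ranking can be given at M06-2X/def2-TZVP; at ωB97M-V/def2-TZVP the acetoxy member is the lower.

How often such an estimate holds was counted on some computed cases of the class; for further cases it may hold less often.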